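Bonds to make in `CC[c:7]1o[cH:1][cH:5][cH:9]1.CC/[CH:3]=[N:6]/C>>CC[C@:7]12O[C@H:1]([CH:5]=[CH:9]1)[N:6](C)[C@H:3]2CC`: C7-C3 and C1-N6, two new bonds joining the two molecules. The rest is reshuffling inside bonds already there. C3-N6 drops to a single bond. C7-C9 drops to a single bond, C5-C1 drops to a single bond, and C9-C5 rises to a double bond. Reading the labels: C7 is the ring carbon bearing the ethyl group, C1 is the ring carbon on the other side of the oxygen and bears a hydrogen, and C5 and C9 are the two ring carbons between them. On the other molecule, C3 carries an ethyl group and N6 a methyl group. So the ethyl-bearing ring carbon bonds to carbon, and the hydrogen-bearing one bonds to nitrogen. In the product C7, C9, C5, C1, N6 and C3 make a six-membered ring, and the old ring oxygen bridges C7 and C1.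

The step drawn here, read from left to right, is a hetero-Diels-Alder reaction of a diene with a heterodienophile.

The saddle point of this step is exo, and at it the reacting atoms form a ring of six atoms. It and the minima on both sides were optimised at B3LYP-D3(BJ)/def2-SVP, and every other level below is a single point on those geometries. Open questions for my later self: how high is the barrier at the level that produced the geometries? How far from that number does each single-point level land, and in which direction? What does each level give for the reaction energy?

The level is B3LYP-D3(BJ)/def2-SVP in the gas phase, the energies are given in electronic energy and a barrier is counted from the separated molecules, unless something else is named. For the reference, the calculation gives a barrier of 26.9 kcal/mol at B3LYP-D3(BJ)/def2-SVP in the gas phase, in electronic energy, above the separated molecules. The overall step comes with a 1.6 kcal/mol reaction energy at B3LYP-D3(BJ)/def2-SVP in the gas phase, in electronic energy, between the separate, relaxed molecules of the two sides.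

Now the single points, one functional at a time, and inside a shared functional one basis set after the other. Start with the pair of levels built on one functional. Its first member yields a barrier of 26.1 kcal/mol at M06-2X/6-31G(d)//B3LYP-D3(BJ)/def2-SVP in the gas phase, in electronic energy, above the separated molecules. For the whole step, that member has a -4.2 kcal/mol reaction energy at M06-2X/6-31G(d)//B3LYP-D3(BJ)/def2-SVP in the gas phase, in electronic energy, between the separate, relaxed molecules of the two sides. From B3LYP-D3(BJ)/def2-SVP to M06-2X/6-31G(d)//B3LYP-D3(BJ)/def2-SVP the barrier, counted from the separated molecules, moves by 0.8 kcal/mol: the two values count as about the same; both barriers are in electronic energy in the gas phase.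

The second member of the pair, on the other basis set, yields a barrier of 27.7 kcal/mol at M06-2X/6-311+G(d,p)//B3LYP-D3(BJ)/def2-SVP in the gas phase, in electronic energy, above the separated molecules. Alongside it stands a -2.1 kcal/mol reaction energy at M06-2X/6-311+G(d,p)//B3LYP-D3(BJ)/def2-SVP in the gas phase, in electronic energy, between the separate, relaxed molecules of the two sides. From B3LYP-D3(BJ)/def2-SVP to M06-2X/6-311+G(d,p)//B3LYP-D3(BJ)/def2-SVP the barrier, counted from the separated molecules, moves by 0.8 kcal/mol: the two values count as about the same; both barriers are in electronic energy in the gas phase.

Two levels remain, each on another functional. One has a barrier of 26.5 kcal/mol at PBE0-D3(BJ)/def2-TZVP//B3LYP-D3(BJ)/def2-SVP in the gas phase, in electronic energy, above the separated molecules. Beside it stands a -2.5 kcal/mol reaction energy at PBE0-D3(BJ)/def2-TZVP//B3LYP-D3(BJ)/def2-SVP in the gas phase, in electronic energy, between the separate, relaxed molecules of the two sides. From B3LYP-D3(BJ)/def2-SVP to PBE0-D3(BJ)/def2-TZVP//B3LYP-D3(BJ)/def2-SVP the barrier, counted from the separated molecules, moves by 0.4 kcal/mol: the two values count as about the same; both barriers are in electronic energy in the gas phase.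

The final entry in my notes brings a barrier of 29.4 kcal/mol at ωB97M-V/def2-TZVP//B3LYP-D3(BJ)/def2-SVP in the gas phase, in electronic energy, above the separated molecules. Its partner number is a -2.5 kcal/mol reaction energy at ωB97M-V/def2-TZVP//B3LYP-D3(BJ)/def2-SVP in the gas phase, in electronic energy, between the separate, relaxed molecules of the two sides. From B3LYP-D3(BJ)/def2-SVP to ωB97M-V/def2-TZVP//B3LYP-D3(BJ)/def2-SVP the barrier, counted from the separated molecules, rises by 2.5 kcal/mol; both barriers are in electronic energy in the gas phase.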